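The forecaster could see the two drawn structures, the list of bonds that change, and the method to be used. No energy, no distance and no charge from the calculation was available to it. The starting material is `N[c:5]1nc(O)[cH:9][nH:2]1`, a five-membered ring with an amino group on C5 and a hydroxy group on the other substituted ring carbon. The product is `NC1=NC(O)=[C-][NH2+]1`. In the labelled form the step reads `N[c:5]1nc(O)[cH:9][nH:2]1>>N[C:5]1=NC(O)=[C-:9][NH2+:2]1`. The hydrogen H9 sits on the ring carbon C9, and C9 is bonded directly to the ring nitrogen N2. In this step C9-H9 breaks and N2-H9 forms. N2 already carries a hydrogen, so it ends with two hydrogens and a formal positive charge, while C9 is left with a formal negative charge. The three reacting atoms make a ring of three at the transition state.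

From these structures the forecaster reasoned that the hydrogen would have to cross a short ring bond with poor overlap to both partners. It thought that N2 would be a reluctant acceptor, since it should have no free lone pair to offer to the incoming hydrogen. The forecaster argued that the amino and hydroxy groups could help the positive nitrogen somewhat, but it expected them to do little for the negative carbon. The forecaster held that the product would lose the stabilisation of the starting ring and would carry separated charges. On those grounds it expected a costly shift. It expected a transition state that would look like the product. Both partial bonds to H9 should be stretched, and the forecaster guessed that the old bond to carbon would be slightly the longer of the two.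

Now to what the calculation gives, beginning with geometry. The starting ring has a C9-H9 distance of 1.08 Å at the reactant end of the path. The saddle point shows N2-H9 at 1.12 Å and C9-H9 at 1.50 Å at the transition state. Once the shift is complete, the calculation gives an N2-H9 distance of 1.03 Å at the product end of the path. The saddle point carries a single imaginary frequency of 1046i cm-1, and within that motion C9-H9 makes up 79% of the stretching of the two forming and breaking bonds in the imaginary mode.

For the electronic side a convention is needed: charges are IAO charges and bond orders are Wiberg bond orders in the IAO basis, at B3LYP-D3(BJ)/def2-SVP. The calculation finds a bond order of 0.60 for N2-H9 at the transition state and a bond order of 0.26 for C9-H9. On the progress of the two bonds, the two forming and breaking bonds have made 71% of their change in bond order on average. As for how they stand against each other, at the transition state, C9-H9 and N2-H9 are about equally far along. The ring bond next to the action has a bond order of 1.05 for C5-N2 at the transition state. The charges tell where the electrons sit while the hydrogen is in transit. The calculation starts from C9 with a charge of -0.21 e at the reactant end of the path and H9 with a charge of 0.15 e. At the saddle point it gives C9 with a charge of -0.42 e at the transition state and H9 with a charge of 0.31 e. As for the course of the shift, the path runs in one stage.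

The remaining question is how high the climb is. For that, energies are given in electronic energy at M06-2X/def2-TZVP//B3LYP-D3(BJ)/def2-SVP in the gas phase, unless something else is named, and a barrier is counted from the minimum at the reactant end of the path. The calculation gives a barrier of 93.0 kcal/mol in electronic energy above the minimum at the reactant end of the path at M06-2X/def2-TZVP//B3LYP-D3(BJ)/def2-SVP in the gas phase. The step as a whole has a reaction energy of 83.0 kcal/mol in electronic energy between the minima at the two ends of the path at M06-2X/def2-TZVP//B3LYP-D3(BJ)/def2-SVP in the gas phase. The choice of method can be checked as well: on this one geometry the barrier in electronic energy above the minimum at the reactant end of the path in the gas phase comes to 95.2 kcal/mol at B3LYP-D3(BJ)/def2-SVP, 91.8 kcal/mol at ωB97M-V/def2-TZVP and 93.0 kcal/mol at M06-2X/def2-TZVP.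

That leaves the guesses, one at a time. On the height of the climb, the blind forecast of 68.0 kcal/mol for the barrier in electronic energy above the minimum at the reactant end of the path at M06-2X/def2-TZVP//B3LYP-D3(BJ)/def2-SVP in the gas phase came out 25.0 kcal/mol too low. On where the saddle point lies along the path, the blind forecast that the transition state would be late holds: the saddle point is late. On the new bond to nitrogen, the blind forecast of 1.32 Å for N2-H9 at the transition state came out 0.20 Å too long. On the old bond to carbon, the forecast of 1.38 Å for C9-H9 came out 0.12 Å too short, which counts as a hit.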